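Question: for the reaction `C[C-:7]=[NH2+:1].C#C[CH:5](C)O>>C#C[C:5](C)(O)[CH:7](C)[NH2:1]`, how high is the barrier, how long are C5-H5 and C5-C7 at the transition state, and where on the path does that transition state lie?

The forecaster thought at once of a divalent carbon placing itself into a bond between carbon and hydrogen. It reasoned that C7 carries both a filled lone pair and an empty orbital fed by the lone pair on N1. In one motion, the forecaster argued, H5 would pass to C7 and C5 would bind to C7. The forecaster expected the hydrogen to move while the bond between the two carbons stayed open. The amino group, in the forecaster's view, should make the empty orbital on C7 harder to reach, and the forecaster concluded that this would push the barrier up. The forecaster judged that the hydroxyl group and the alkyne on C5 would weaken the bond to H5 somewhat, but it thought that the step would remain demanding. The forecaster also reasoned that so stabilised a partner should bring a stretched C5-H5 distance and a long C5-C7 distance at the saddle point. Setting the advanced transfer against the open carbon-carbon contact, the forecaster guessed a central transition state.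

Now the calculation, beginning with names: partner A is `C[C-:7]=[NH2+:1]`, which bears N1 and C7, and partner B is `C#C[CH:5](C)O`, which bears H5 and C5. As drawn, C5-H5 breaks, while C7-H5 forms and C5-C7 forms, and three of the named atoms, C5, H5 and C7, make up the ring at the saddle point, with N1 outside it. The path runs in one stage, and the saddle point has a single imaginary frequency of 1122i cm-1.

The geometry comes next. In partner B the bond to be given up starts with C5-H5 measuring 1.11 Å at the reactant end of the path. The optimised saddle point shows C5-H5 measuring 1.42 Å at the transition state. The forecast of 1.38 Å for C5-H5 was 0.04 Å too short, which counts as a hit. The hydrogen is then found with C7-H5 measuring 1.29 Å, against C7-H5 measuring 1.10 Å at the product end of the path. For the two carbons the same structure has C5-C7 measuring 2.55 Å at the transition state, and on that distance the forecast of 2.35 Å for C5-C7 was 0.20 Å too short.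

How far have the bonds come? A convention is needed here: by bond order is meant the Wiberg bond order in the IAO basis, by charge the IAO charge, at B3LYP-D3(BJ)/def2-SVP. On this scale C5-H5 has covered 60% of the way to its product bond order at the transition state, and C7-H5 has covered 60% of the way to its product bond order. For the carbon-carbon contact, C5-C7 has covered 27% of the way to its product bond order. The link to nitrogen stands at a C7-N1 bond order of 1.46. In the imaginary mode C5-H5 makes up 68% of the stretching of the three forming and breaking bonds in the imaginary mode, and C5-C7 makes up 0% of the stretching of the three forming and breaking bonds in the imaginary mode. Over the whole set, the three forming and breaking bonds have made 49% of their change in bond order on average at the transition state. Concerning the place of the saddle point on the path, the blind forecast that the transition state would be central holds: this is a central transition state.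

What does it cost to get there? The convention for energies: unless something else is named, an energy here is an electronic energy at ωB97M-V/def2-TZVP on geometries from B3LYP-D3(BJ)/def2-SVP in the gas phase, and a barrier is counted from the separated molecules. Bending the molecules is one part of the account, and the electronic distortion energy of partner B at B3LYP-D3(BJ)/def2-SVP in the gas phase, 21.6 kcal/mol, is larger than that of partner A, 3.2 kcal/mol. Set against this is an electronic interaction energy of -19.0 kcal/mol between the two distorted partners at the transition state at B3LYP-D3(BJ)/def2-SVP in the gas phase. As to the height itself, keeping the structures of the saddle point and of the minima on both sides as B3LYP-D3(BJ)/def2-SVP gave them, the barrier in electronic energy above the separated molecules in the gas phase is 5.9 kcal/mol at B3LYP-D3(BJ)/def2-SVP, 16.0 kcal/mol at M06-2X/def2-TZVP and 17.9 kcal/mol at ωB97M-V/def2-TZVP. The blind forecast of 28.0 kcal/mol for the barrier in electronic energy above the separated molecules at ωB97M-V/def2-TZVP//B3LYP-D3(BJ)/def2-SVP in the gas phase was 10.1 kcal/mol too high.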